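`COC(=O)[C:2]#[N+:4][N-:1]C.CCOC(=O)C[C:9]#[CH:5]`

In the first reactant the chain runs C2, N4, N1. C2 carries a methyl ester group and is joined to N4 by a triple bond as drawn. N4 bears the formal positive charge and sits between C2 and N1. N1 bears the formal negative charge and a methyl group. In the second reactant, C9 and C5 are joined by a triple bond. C5 is the terminal carbon and bears one hydrogen. C9 bears a methylene group, and that methylene group is attached to the carbonyl carbon of an ethyl ester group. The two ends of the chain, C2 and N1, each bear a substituent, one a methyl ester group and the other a methyl group, and the triple bond of the second reactant has one substituted carbon and one carbon with hydrogen.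

The reaction as drawn is `COC(=O)[C:2]#[N+:4][N-:1]C.CCOC(=O)C[C:9]#[CH:5]>>CCOC(=O)C[c:9]1[c:2](C(=O)OC)[n:4][n:1](C)[cH:5]1`. As drawn, from left to right, this step is a 1,3-dipolar cycloaddition of a nitrile imine to an alkyne. Two bonds form: C2-C9 and N1-C5. C2 meets the substituted carbon of the second reactant, and N1 meets the terminal carbon. The drawn product holds a ring that runs through C9, C2, N4, N1 and C5. On this ring the ester group on C2 and the methylene group on C9 stand on neighbouring atoms, the methyl group stays on N1, and C5 keeps its hydrogen.

Energies and bond orders now enter. Energies are given in electronic energy at B3LYP-D3(BJ)/def2-SVP in the gas phase and a barrier is counted from the complex of the two partners, unless something else is named. The bond orders are of Wiberg's kind, in the IAO basis and the charges are IAO charges. Along the path the bonds change in one stage. How far apart are the atoms of C2-C9 and N1-C5 at the opening of the stretch in which the bonds change? In the calculation, the point at 2% of the stretch of the path in which the bonds change has an electronic energy at B3LYP-D3(BJ)/def2-SVP in the gas phase of 12.0 kcal/mol above the complex of the two partners, with 2.61 Å for C2-C9 (bond order 0.07), 2.61 Å for N1-C5 (0.07). Where does the transition state lie along this stretch? On the computed path, 21% of the stretch of the path in which the bonds change lies before the transition state. The two forming bonds have made 16% of their change in bond order at the transition state, on average: by that measure (under 40% early, over 60% late) it is early; where it lies on the way, in per cent of the stretch, is another measure. How high does the transition state stand above the complex? The climb comes out as a 14.7 kcal/mol barrier above the complex of the two partners, in electronic energy at B3LYP-D3(BJ)/def2-SVP in the gas phase, beside a 16.7 kcal/mol barrier above the complex of the two partners, in electronic energy at ωB97M-V/def2-TZVP//B3LYP-D3(BJ)/def2-SVP in the gas phase. Which lengths and bond orders do C2-C9 and N1-C5 have at the next point? The calculation finds that the point at 25% of the stretch of the path in which the bonds change has an electronic energy at B3LYP-D3(BJ)/def2-SVP in the gas phase of 14.6 kcal/mol above the complex of the two partners, with 2.30 Å for C2-C9 (bond order 0.25), 2.39 Å for N1-C5 (0.22). The path goes on beyond the point at 25% of that stretch: the energy there is still 119.0 kcal/mol above the minimum at the product end of the path. The step has a reaction energy that comes to -104.4 kcal/mol between the minima at the two ends of the path, in electronic energy at B3LYP-D3(BJ)/def2-SVP in the gas phase.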